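`O=[C:7]([CH:1]=[N+:6]=[N-:8])[CH2:3]CC(F)(F)F`

Which bonds change when this diazo ketone gives up its two nitrogen atoms?

Let us go patiently through the drawing, beginning with the groups at the reacting atoms: the carbonyl carbon C7 carries the diazo carbon C1 and the methylene carbon C3, as the reaction shows: `O=[C:7]([CH:1]=[N+:6]=[N-:8])[CH2:3]CC(F)(F)F>>[N:8]#[N:6].O=[C:7]=[CH:1][CH2:3]CC(F)(F)F`.

As drawn, from left to right, this step is a Wolff rearrangement.

The left side holds one molecule. C1 bears one hydrogen and is bonded to N6, which has a formal positive charge, and N6 is bonded to the terminal N8, which has a formal negative charge. The other neighbour of C3 is a further methylene carbon, and that carbon carries the trifluoromethyl group.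

The right side holds two molecules: dinitrogen, made of N6 and N8, and a ketene, in which C7 carries the oxygen. Two bonds break, C1-N6 and C3-C7, and one forms, C3-C1. C7-C1 rises to a double bond, and N6-N8 rises to a triple bond.

The geometries are those optimised in the gas phase, and a solvent model enters by single-point energies on them; every barrier here is an electronic energy at B3LYP-D3(BJ)/def2-SVP; each barrier stands above the reactant at its lowest located minimum. From a conductor-like polarizable continuum model of acetonitrile to the SMD (solvation model based on density) continuum model of acetonitrile this step's barrier goes from 44.5 kcal/mol to 45.2 kcal/mol: the change of model shifts the barrier by +0.7 kcal/mol. Among the steps counted for the class, 110 in all, the shift of the barrier has +0.6 kcal/mol as its median and +0.3 kcal/mol to +0.8 kcal/mol as the span of eight in ten; this step is one of the counted; it lies within that span. Turning to a further step of this class, add 0.6 kcal/mol to its barrier in the conductor-like model of acetonitrile to estimate the one in the SMD model of acetonitrile, plus or minus 0.3 kcal/mol, the farthest that the span runs from its median; the margin tells how well the one model's barrier can stand in for the other's, nothing on either model's accuracy. On the present step 44.5 kcal/mol plus 0.6 kcal/mol comes out at 45.1 kcal/mol; computed in the SMD model of acetonitrile, the barrier is 45.2 kcal/mol; the two lie 0.1 kcal/mol apart, inside the margin; the barrier in the conductor-like model of acetonitrile, left as it is, lies 0.7 kcal/mol from the value computed in the SMD model of acetonitrile. On the same geometries the more reliable ωB97M-V/def2-TZVP puts this step's gas-phase barrier 10.1 kcal/mol lower than B3LYP-D3(BJ)/def2-SVP does.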